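`CS(=O)(=O)[N:1]=[N+:7]=[N-:2].Fc1ccc([C:8]#[CH:3])cc1`

Two bonds have to be made, N1-C3 and N2-C8, and the drawing marks no bond as broken outright. Take nothing on trust, then, and start from what is written: `CS(=O)(=O)[N:1]=[N+:7]=[N-:2].Fc1ccc([C:8]#[CH:3])cc1>>CS(=O)(=O)[n:1]1[n:7][n:2][c:8](-c2ccc(F)cc2)[cH:3]1`. As drawn, from left to right, this step is a 1,3-dipolar cycloaddition of an azide to an alkyne.

Check the atoms one by one. On the left, N1 carries the methanesulfonyl group and is bonded to N7, and N7 is bonded to the terminal N2. The partner has a triple bond between C3 and C8; C3 bears the hydrogen and C8 bears the fluorophenyl group. On the right, N1 is joined to C3 and N2 is joined to C8, so a ring closes. The product carries a five-membered ring. C3-C8 and N7-N2 stay bonded inside it, and both stand as ring bonds there. The methanesulfonyl group stays on N1 and the fluorophenyl group stays on C8.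

What the drawing leaves open is a matter of distances and energies, and those only a calculation can supply. Its terms come before its numbers. Energies are given in electronic energy at B3LYP-D3(BJ)/def2-SVP in the gas phase, unless something else is named, and a barrier is counted from the complex of the two partners. Also, the charges are IAO charges and the bond orders are of Wiberg's kind, in the IAO basis.

The atoms to watch are N1 and C3, and N2 and C8. How long are N1-C3 and N2-C8 on the way up? 25% into the stretch of the path in which the bonds change, the electronic energy at B3LYP-D3(BJ)/def2-SVP in the gas phase stands at 22.1 kcal/mol above the complex of the two partners; N1-C3 is 2.20 Å long (bond order 0.24), N2-C8 is 2.28 Å long (0.24).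

Where, then, does the transition state lie? The transition state lies at 29% of the stretch of the path in which the bonds change. How high does it stand? The calculation gives a 22.2 kcal/mol barrier in electronic energy above the complex of the two partners at B3LYP-D3(BJ)/def2-SVP in the gas phase. Beside it stands a 25.2 kcal/mol barrier in electronic energy above the complex of the two partners at ωB97M-V/def2-TZVP//B3LYP-D3(BJ)/def2-SVP in the gas phase. Is either of N1-C3 and N2-C8 in front at the transition state? At the transition state, N1-C3 and N2-C8 are about equally far along. How far have the bond changes come there? Judged by how far the bond changes have come at the transition state, 22% on average (under 40% early, over 60% late), the transition state is early; the per cent of the stretch says where it lies on the way, which is another measure.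

What do N1-C3 and N2-C8 measure past the transition state? 75% into the stretch of the path in which the bonds change, the electronic energy at B3LYP-D3(BJ)/def2-SVP in the gas phase stands at 14.6 kcal/mol below the complex of the two partners; N1-C3 is 1.64 Å long (bond order 0.93), N2-C8 is 1.71 Å long (0.92). At 75% of that stretch the path is not yet at its end: the energy there lies 46.5 kcal/mol above the minimum at the product end of the path. The calculation finds a reaction energy in electronic energy between the minima at the two ends of the path at B3LYP-D3(BJ)/def2-SVP in the gas phase that comes to -61.1 kcal/mol.

Do N1-C3 and N2-C8 change together, or one after the other? Along the path N1-C3 and N2-C8 change together. At what point does each bond reach the midpoint of its change? N1-C3 is half changed at 52% of the stretch of the path in which the bonds change, and N2-C8 is half changed at 54% of that stretch. The path runs in one stage.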